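`CC(C)(C)[N+:4](=[CH2:8])[O-:1].CC[C:2]#[CH:3]>>CC[C:2]1=[CH:3][O:1][N:4](C(C)(C)C)[CH2:8]1`

`CC(C)(C)[N+:4](=[CH2:8])[O-:1].COC[C:2]#[CH:3]>>COC[C:2]1=[CH:3][O:1][N:4](C(C)(C)C)[CH2:8]1`

Taken from left to right as drawn, each of the two reactions is a 1,3-dipolar cycloaddition of a nitrone to an alkyne.

The ethyl member and the methoxymethyl member share one left-hand partner, the nitrone: C8 is a methylene end doubly bonded to N4, N4 carries the positive formal charge, a tert-butyl group and O1, and O1 carries the negative formal charge. The other molecule on the left-hand side of each reaction is a terminal alkyne, with hydrogen on C3 and the varied group on C2. The right-hand side of each reaction is one neutral molecule, a five-membered ring running O1, N4, C8, C2, C3. C8-C2 and O1-C3 form in both members. C8-N4 drops to a single bond, and C2-C3, a triple bond on the left-hand side, is a double bond on the right-hand side. The one group changed stands on C2: an ethyl group in the ethyl member, a methoxymethyl group in the methoxymethyl member. On each side the group sits directly on C2, an atom whose bonds change, and on the right-hand side C2 is a ring atom. In both groups a methylene carbon is the atom bonded to C2, and in the methoxymethyl member the ether oxygen is bonded to that carbon.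

One definition serves both members: right-hand side less left-hand side, taken between the separate, relaxed molecules of the two sides; the four numbers rest on the structures optimised at B3LYP-D3(BJ)/def2-SVP; which member has the lower, that is the more negative, reaction energy is said only for differences above 1.0 kcal/mol; gas phase and electronic energy are common to the four reaction energies. Taken at B3LYP-D3(BJ)/def2-SVP, the reaction energy is -47.7 kcal/mol in the ethyl member's case and -51.5 kcal/mol in the methoxymethyl member's; the two differ by 3.8 kcal/mol, with the methoxymethyl member the lower. At B3LYP-D3(BJ)/def2-TZVP the reaction energy of the ethyl member is -40.4 kcal/mol and that of the methoxymethyl member -44.1 kcal/mol; the two differ by 3.7 kcal/mol, with the methoxymethyl member the lower. Run the methoxymethyl member's reaction forwards and the ethyl member's backwards, on paper: the energy of that exchange is the methoxymethyl member's reaction energy less the ethyl member's. The shifts from B3LYP-D3(BJ)/def2-SVP to B3LYP-D3(BJ)/def2-TZVP are +7.3 kcal/mol (the ethyl member) and +7.4 kcal/mol (the methoxymethyl member); with its sign, the difference is -3.8 kcal/mol before and -3.7 kcal/mol after the change, 0.1 kcal/mol apart. For 482 counted pairs from 461 reactions of the class, a pair's difference changes by a median of 0.6 kcal/mol, against 7.5 kcal/mol for a reaction energy alone, both as sizes; in eight pairs out of ten the change is 1.1 kcal/mol or less; a lower member is named at B3LYP-D3(BJ)/def2-SVP in 315 pairs; at B3LYP-D3(BJ)/def2-TZVP that member stays lower in 285, gives way in none, and the call is too close in 30; the pairs counted for the class include this pair. For one more pair from the class, take the difference at B3LYP-D3(BJ)/def2-TZVP to be its value at B3LYP-D3(BJ)/def2-SVP: within 1.1 kcal/mol of that value eight times out of ten; in 285 of the 315 ranked pairs the lower member stays the same; single reaction energies are shifted at least twice as much, 7.5 kcal/mol against 0.6 kcal/mol in the median; whether either level is right in itself, these counts do not say. The rule, applied to this pair, misses by 0.1 kcal/mol, within the 1.1 kcal/mol allowed; the ranking is the same both times: the methoxymethyl member lies lower at B3LYP-D3(BJ)/def2-SVP and at B3LYP-D3(BJ)/def2-TZVP.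

How often such an estimate holds was counted on some computed cases of the class; for further cases it may hold less often.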